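`C[C:7]#[CH:6].C1CCC([S:3][OH:4])C1>>C[C:7](=[CH2:6])[S@:3](C1CCCC1)=[O:4]`

`C[C:7]#[CH:6].C1CC([S:3][OH:4])C1>>C[C:7](=[CH2:6])[S@:3](C1CCC1)=[O:4]`

Taken from left to right as drawn, the one reaction is a syn addition of a sulfenic acid to an alkyne over five centres, giving the vinyl sulfoxide and so is the other.

The cyclopentyl member and the cyclobutyl member have the same alkyne on the left-hand side, propyne, with its terminal carbon C6 and its internal carbon C7, and they share the same bond changes between the named atoms. Beside propyne stands a sulfenic acid in each case, in which S3 carries O4 and O4 carries H4. The right-hand side of each reaction is a single molecule, a vinyl sulfoxide with a methylene end at C6. Two bonds on the right-hand side are absent from the left-hand side, C6-H4 and C7-S3, and one bond of the left-hand side is gone, O4-H4. C6-C7 is drawn triple on the left and double on the right, and S3-O4 single on the left and double on the right. The one group that differs between the two reactions is the ring. The cyclopentyl member has a ring of five carbon atoms, and the cyclobutyl member has a ring of four. In each reaction, on both sides, this ring is attached directly to S3, an atom whose bonds change.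

A reaction energy is, for both members, the difference between the separate, relaxed molecules of the two sides, left-hand side subtracted from right-hand side; the reaction energies compared come from the single level B3LYP-D3(BJ)/def2-SVP, for the gas phase; the structures of reactants and products were optimised once, at B3LYP-D3(BJ)/def2-SVP, and their harmonic frequencies come from that level too; lower means more negative or less positive, and a lower member is named only where the two differ by more than 1.0 kcal/mol; the conditions behind a free energy are an ideal gas at 1 atm for each molecule, and 298.15 K; where two molecules become one, the free motion of two is traded for vibration in one, and the entropy so lost puts the reaction energy in free energy above the electronic one.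

Taken in electronic energy, the reaction energy is -27.5 kcal/mol in the cyclopentyl member's case and -27.0 kcal/mol in the cyclobutyl member's; with a difference of 0.5 kcal/mol no lower member is named.

The reaction energies in free energy are -13.9 kcal/mol (the cyclopentyl member) and -12.7 kcal/mol (the cyclobutyl member): a difference of 1.2 kcal/mol, and the cyclopentyl member lies lower.

The difference, the cyclobutyl member's reaction energy less the cyclopentyl member's, is itself a reaction energy: that of a formal exchange, the cyclobutyl member's reaction run forwards and the cyclopentyl member's run backwards.

Between electronic energy and free energy the shifts in reaction energy are +13.6 kcal/mol for the cyclopentyl member, +14.3 kcal/mol for the cyclobutyl member; that takes the difference from +0.5 kcal/mol to +1.2 kcal/mol: a change of 0.7 kcal/mol.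

Within the class (217 counted pairs from 172 reactions), 0.4 kcal/mol is the median size of a difference's change, 14.9 kcal/mol that of a reaction energy's shift; in eight pairs out of ten the change is 0.8 kcal/mol or less; for the 144 pairs that can be ranked in electronic energy, the ranking in free energy is the same in 135, reversed in none and too close to call in 9; this pair was itself counted.

If the pair is a new one of this class, take the difference as it stands in electronic energy and use that value in free energy: eight pairs out of ten stay within 0.8 kcal/mol; of the 144 ranked pairs the ranking survives in 135; one reaction energy alone shifts by 14.9 kcal/mol in the median, at least double the 0.4 kcal/mol of a difference; the counts compare one setting with the other and give no verdict on the harmonic treatment.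

Held against that rule, this pair's difference changes by 0.7 kcal/mol, within the rule's 0.8 kcal/mol; in electronic energy no lower member can be named, while in free energy the cyclopentyl member lies lower.

How often such an estimate holds was counted on some computed cases of the class; for further cases it may hold less often.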